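`COC(=O)[N-:1][N+:3](C)=[CH2:6].c1cc([C:8]#[CH:9])ccn1>>COC(=O)[N:1]1[N:3](C)[CH2:6][C:8](c2ccncc2)=[CH:9]1`

`C[N+:3](=[CH2:6])[N-:1]C(=O)C(F)(F)F.c1cc([C:8]#[CH:9])ccn1>>C[N:3]1[CH2:6][C:8](c2ccncc2)=[CH:9][N:1]1C(=O)C(F)(F)F`

Taken from left to right as drawn, the one reaction is a 1,3-dipolar cycloaddition of an azomethine imine to an alkyne and so is the other.

The alkyne is the same on the left-hand side of both reactions: a pyridine ring carrying an ethynyl group at the ring position opposite the ring nitrogen, with C8 the alkyne carbon bonded to the ring and C9 the terminal alkyne carbon, which bears a hydrogen. Beside it stands the azomethine imine, a chain of three atoms. The methylene carbon C6 is doubly bonded to N3, which carries a methyl group and the formal positive charge; N3 is singly bonded to N1, which carries the formal negative charge and a carbonyl group.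

The right-hand side of each reaction is one uncharged molecule with a five-membered ring made up of N1, N3, C6, C8 and C9. Two bonds are new there: C6-C8 forms between the methylene carbon and the alkyne carbon bearing the pyridine ring, and N1-C9 forms between the nitrogen bearing the carbonyl group and the terminal alkyne carbon. C6-N3 drops to a single bond. C8-C9, triple on the left-hand side, is a double bond on the right-hand side.

The one changed group is bonded to the carbonyl carbon on N1: a methoxy group in the methoxy member, a trifluoromethyl group in the trifluoromethyl member. On each side of both reactions, that carbonyl carbon stands between the changed group and N1, the nearest atom whose bonds change.

The four numbers rest on the structures optimised at B3LYP-D3(BJ)/def2-SVP, on which the harmonic frequencies are computed at the same level; for both members the reaction energy is taken between the separate, relaxed molecules of the two sides, right-hand side less left-hand side; reaction energies are ranked with their signs, the more negative being the lower, and not ranked at 1.0 kcal/mol or less apart; the level B3LYP-D3(BJ)/def2-SVP and the gas phase are common to the four reaction energies; the conditions behind a free energy are an ideal gas at 1 atm for each molecule, and 298.15 K; a product that is one molecule has less free motion than the two reactants had, and only the free energy counts that loss of entropy.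

Taken in electronic energy, the reaction energy is -67.0 kcal/mol in the methoxy member's case and -62.3 kcal/mol in the trifluoromethyl member's; the methoxy member's reaction energy is the lower of the two, by 4.7 kcal/mol.

The methoxy member has a reaction energy of -49.9 kcal/mol in free energy, the trifluoromethyl member one of -44.4 kcal/mol; the two differ by 5.5 kcal/mol, with the methoxy member the lower.

On paper, the trifluoromethyl member's reaction forwards and the methoxy member's backwards add up to an exchange, whose energy is the trifluoromethyl member's reaction energy less the methoxy member's.

The methoxy member's reaction energy shifts by +17.1 kcal/mol between electronic energy and free energy; the trifluoromethyl member's shifts by +17.9 kcal/mol; the difference was +4.7 kcal/mol and becomes +5.5 kcal/mol: a change of 0.8 kcal/mol.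

In this class, where 79 pairs of 92 reactions are counted, the median sizes are 17.6 kcal/mol for the shift of a reaction energy and 0.7 kcal/mol for the change of a difference; in eight pairs out of ten the change stays at 1.1 kcal/mol or less; of 55 pairs with a lower member in electronic energy, that member is still the lower in free energy in 54, the other one in none, and the call is too close in 1; that count includes this pair.

Looking ahead to the next pair of this class, no correction is applied: the difference in electronic energy is taken over in free energy, and eight times out of ten that misses by 1.1 kcal/mol or less; of the 55 ranked pairs the ranking survives in 54; single reaction energies are shifted at least twice as much, 17.6 kcal/mol against 0.7 kcal/mol in the median; agreement between the two settings is counted; the accuracy of the harmonic treatment is a separate matter.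

Carried over unchanged, this pair's difference would be off by 0.8 kcal/mol, within the 1.1 kcal/mol allowed; the ranking is the same both times: the methoxy member lies lower in electronic energy and in free energy.

How often such an estimate holds was counted on some computed cases of the class; for further cases it may hold less often.

On the same geometries the more reliable ωB97M-V/def2-TZVP gives electronic reaction energies of -64.6 kcal/mol for the methoxy member and -59.1 kcal/mol for the trifluoromethyl member.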